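The methyl member is `CCC(=O)[N-:2][N+:9](C)=[CH2:4].C[C:3]#[CH:7]>>CCC(=O)[N:2]1[N:9](C)[CH2:4][CH:7]=[C:3]1C`, and the trifluoromethyl member is `CCC(=O)[N-:2][N+:9](C)=[CH2:4].FC(F)(F)[C:3]#[CH:7]>>CCC(=O)[N:2]1[N:9](C)[CH2:4][CH:7]=[C:3]1C(F)(F)F`.

One class holds both reactions shown: taken from left to right as drawn, either one is a 1,3-dipolar cycloaddition of an azomethine imine to an alkyne.

Same in both: the left-hand side holds one azomethine imine, with N2 carrying the propanoyl group and a formal negative charge, and N9 carrying a methyl group and a formal positive charge. C4 is a methylene end, double-bonded to N9. Its partner on that side is a terminal alkyne, with C3 triple-bonded to C7 and a hydrogen on C7. The right-hand side is a single molecule, a five-membered ring running N2, N9, C4, C7, C3 and back to N2. It has two bonds that the left-hand side lacks: C4-C7 forms, and N2-C3 forms. No bond breaks outright: C4-N9 drops to a single bond, and C7-C3 goes from triple to double. The formal charges on N2 and N9 are gone. The one group that differs sits on C3: a methyl group in the methyl member, a trifluoromethyl group in the trifluoromethyl member. On the left-hand side it stands on the alkyne carbon C3, and on the right-hand side on the ring carbon C3, now bonded to N2. On each side, then, it is attached directly to an atom whose bonds change.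

Which member has the lower, that is the more negative, reaction energy is said only for differences above 1.0 kcal/mol; the reaction energies compared are electronic ones, for the gas phase; right-hand side less left-hand side, taken between the separate, relaxed molecules of the two sides: that is either member's reaction energy; structures are not part of the comparison: reactants and products are those optimised at B3LYP-D3(BJ)/def2-SVP for both levels.

At B3LYP/def2-SVP, -56.6 kcal/mol is computed as the reaction energy of the methyl member, -59.2 kcal/mol as that of the trifluoromethyl member: the trifluoromethyl member is lower in reaction energy by 2.6 kcal/mol.

Taken at B3LYP-D3(BJ)/def2-SVP, the reaction energy is -64.2 kcal/mol in the methyl member's case and -67.1 kcal/mol in the trifluoromethyl member's; the trifluoromethyl member's reaction energy is the lower of the two, by 2.9 kcal/mol.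

Run the trifluoromethyl member's reaction forwards and the methyl member's backwards, on paper: the energy of that exchange is the trifluoromethyl member's reaction energy less the methyl member's.

The shifts from B3LYP/def2-SVP to B3LYP-D3(BJ)/def2-SVP are -7.6 kcal/mol (the methyl member) and -7.9 kcal/mol (the trifluoromethyl member); with its sign, the difference is -2.6 kcal/mol before and -2.9 kcal/mol after the change, 0.3 kcal/mol apart.

The count for this class covers 263 pairs built from 257 reactions: a reaction energy shifts by 7.6 kcal/mol in the median, a difference by 0.6 kcal/mol (sizes only); eight in ten differences change by 0.9 kcal/mol at most; a lower member can be named at B3LYP/def2-SVP in 214 pairs: at B3LYP-D3(BJ)/def2-SVP the same member is lower in 193, the other in none, and the call is too close in 21; this pair is one of the pairs counted for the class.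

If a further pair from the class is to be judged, take the difference as it stands at B3LYP/def2-SVP and use that value at B3LYP-D3(BJ)/def2-SVP: eight pairs out of ten stay within 0.9 kcal/mol; of the 214 ranked pairs the ranking survives in 193; for a single reaction energy the median shift is 7.6 kcal/mol: at least twice a difference's 0.6 kcal/mol; whether either level is right in itself, these counts do not say.

This pair's own difference changes by 0.3 kcal/mol between the two settings, within the rule's 0.9 kcal/mol; the ranking is the same both times: the trifluoromethyl member lies lower at B3LYP/def2-SVP and at B3LYP-D3(BJ)/def2-SVP.

How often such an estimate holds was counted on some computed cases of the class; for further cases it may hold less often.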